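`N=[C:8]=[CH:9][CH:3](N)O`

Question: how does the hydrogen H3 get from C3 to C8 when `N=[C:8]=[CH:9][CH:3](N)O` becomes `[H]/N=C/C=C(/N)O`, and what does the step cost?

C3-H3 breaks and C8-H3 forms. These two bonds are the whole of the making and breaking in the drawn structures, shown with labels as `N=[C:8]=[CH:9][CH:3](N)O>>[H]/N=[CH:8]/[CH:9]=[C:3](/N)O`. The carbon skeleton adjusts around them: C9-C8, drawn double in the reactant, drops to a single bond, and C3-C9, drawn single, rises to a double bond. C3 carries an amino group and a hydroxyl group beside H3. C8 is the middle carbon of a cumulated unit, doubly bonded to an imine nitrogen on one side and to C9 on the other. C9 lies between C3 and C8, so the hydrogen goes from one neighbour of C9 to the other, and the reacting atoms C3, C9, C8 and H3 form a ring of four atoms at the transition state.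

Three questions remain open. How long are the two bonds to H3 at the saddle point? How far has each changed there? How high is the barrier, and how do the two sides compare?

The energies are electronic energies at B3LYP-D3/TZVP in the gas phase, each side as the set optimised it: the energies and the saddle point come from the RGD1 data set, which assigned the saddle point to this reaction with a trained classifier and reports no path followed from it at a DFT level. Ours are the bond orders (Wiberg, IAO basis) and the IAO charges, at B3LYP-D3(BJ)/def2-SVP on the set's geometries. The set lists the step the other way round, so the barrier at the set's level is counted from the set's energies of the saddle point and of the side told here as the reactant.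

On the distances to H3, C8-H3 at the transition state, 1.45 Å, is shorter than C3-H3, 1.54 Å. The bond orders belonging to these contacts are a bond order of 0.38 for C3-H3 at the transition state and a bond order of 0.43 for C8-H3. Expressed as shares of the change: C3-H3 stands at 59% of its change in bond order, and C8-H3 stands at 46% of its change in bond order. For the pair as one figure, on average the two forming and breaking bonds stand at 52% of their change in bond order. On whether this picture stands closer to one side, the saddle point is central. The skeleton shows a bond order of 1.53 for C9-C8 at the transition state and a bond order of 1.07 for C3-C9.

Now the energies. The calculation finds a barrier above the reactant that comes to 50.6 kcal/mol. Comparing the two sides gives a reaction energy of -16.2 kcal/mol. The way back, with H3 returned to C3, has a 66.8 kcal/mol reverse barrier above the product.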